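The forecaster saw the two drawn structures, the list of bonds that change, the level, the medium and what was asked. It saw no energy, no length and no charge from the calculation, and that is the position a chemist is in with only a sketch of the reaction to go on.

As drawn, from left to right, this step is a [2+2] cycloaddition of two ketenes to a cyclobutane-1,3-dione.

Here partner A is `CO[CH:4]=[C:5]=O`, which bears C4 and C5, and partner B is `C[C:1](Cl)=[C:9]=O`, which bears C1 and C9. Partner A has a methoxy group and a hydrogen on C4, and C5 carries the ketene oxygen. Partner B has a methyl group and a chlorine on C1, and C9 carries its oxygen. C4 bonds to C9 and C5 bonds to C1, so a four-membered ring of carbons closes. The drawn product has ketone carbonyls at C5 and C9 on opposite corners of that ring, the methoxy group on C4, and both the methyl group and the chlorine on C1.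

The forecaster reasoned that the methoxy group would make C4 the nucleophilic end of partner A, but it mistook the cause: C4 owes that role to π donation from the ketene oxygen. It judged that the chlorine on partner B would make C9 the better electrophile. From these roles the forecaster expected C4-C9 to form well ahead of C5-C1. At the transition state one would expect C4-C9 to be taking shape and C5-C1 to be still open. The ring should then close on the far side of the saddle point.

The forecaster thought that the push and pull of the substituents would keep the electronic barrier moderate. It argued that bringing two molecules into one would add a penalty in free energy. The forecaster judged that these two parts would fix the barrier. Since one bond would be largely formed and the other barely begun, the forecaster concluded that the transition state would be central.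

Now the optimised saddle point, starting with the bond between the methoxy-bearing carbon and the carbonyl carbon of partner B. The structure has C4-C9 measuring 1.94 Å at the transition state.

The forecast of 1.95 Å for C4-C9 is 0.01 Å longer than the calculated value and counts as a hit.

The other forming bond comes in with C5-C1 measuring 2.98 Å.

The forecast of 2.80 Å for C5-C1 is 0.18 Å shorter than the calculated value.

For scale, the finished ring has C4-C9 measuring 1.55 Å at the product end of the path and C5-C1 measuring 1.56 Å.

The charges are IAO charges and the bond orders are of Wiberg's kind, in the IAO basis, at B3LYP-D3(BJ)/def2-SVP.

How far has each bond come at the saddle point? The calculation finds a bond order of 0.44 for C4-C9 at the transition state and a bond order of 0.03 for C5-C1. The ketene double bonds that take part stand at a bond order of 1.32 for C4-C5 and a bond order of 1.55 for C1-C9. C4-C9 has made 49% of its change in bond order, and C5-C1 has made 4% of its change in bond order. On average the two forming bonds stand at 26% of their change in bond order.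

The blind forecast that the transition state would be central does not hold: the transition state is early.

Where does the charge go on the way up? Partner A has given up 0.35 e of charge at the transition state, and partner B has taken up 0.35 e of charge at the transition state. Atom by atom, C4 carries -0.15 e on C4 at the reactant end of the path and -0.06 e on C4 at the transition state. Its new bonding partner C9 carries 0.40 e on C9 at the reactant end of the path and 0.28 e on C9 at the transition state. On the orbital side, the gap from the HOMO of partner B to the LUMO of partner A at B3LYP-D3(BJ)/def2-SVP, 4.6 eV, is larger than the gap from the HOMO of partner A to the LUMO of partner B at B3LYP-D3(BJ)/def2-SVP, 4.3 eV.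

Energies come next, and what follows is free energy (harmonic, 1 M) at ωB97M-V/def2-TZVP on geometries from B3LYP-D3(BJ)/def2-SVP in the gas phase wherever nothing else is named, with each barrier counted from the separated molecules. Overall the step carries a reaction energy in free energy (harmonic, 1 M) between the separate, relaxed molecules of the two sides at ωB97M-V/def2-TZVP//B3LYP-D3(BJ)/def2-SVP in the gas phase that comes to -23.3 kcal/mol.

What does it cost to bend the two molecules into their saddle-point shapes? Here the electronic distortion energy of partner A at B3LYP-D3(BJ)/def2-SVP in the gas phase, 7.3 kcal/mol, is smaller than that of partner B, 20.9 kcal/mol. Next comes an electronic interaction energy of -23.8 kcal/mol between the two distorted partners at the transition state at B3LYP-D3(BJ)/def2-SVP in the gas phase.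

How high is the climb? The starting figure is a 4.3 kcal/mol barrier in electronic energy above the separated molecules at B3LYP-D3(BJ)/def2-SVP in the gas phase. A chemist choosing a solvent will ask about the medium as well. For the polar choice, going from the gas phase to the SMD (solvation model based on density) continuum model of acetonitrile at B3LYP-D3(BJ)/def2-SVP, in electronic energy, lowers the barrier, counted from the separated molecules, by 2.2 kcal/mol. For the hydrocarbon choice, going from the gas phase to the SMD (solvation model based on density) continuum model of toluene at B3LYP-D3(BJ)/def2-SVP, in electronic energy, moves the barrier, counted from the separated molecules, by 0.9 kcal/mol, which counts as about the same.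

Back in the gas phase, the functionals can be compared on the same structures. With the saddle point and the minima on both sides kept as optimised at B3LYP-D3(BJ)/def2-SVP, the barrier in free energy (harmonic, 1 M) above the separated molecules in the gas phase comes to 16.3 kcal/mol at B3LYP-D3(BJ)/def2-SVP, 14.2 kcal/mol at PBE0-D3(BJ)/def2-SVP, 19.9 kcal/mol at ωB97X-D/def2-SVP, 23.0 kcal/mol at ωB97X-D/def2-TZVP and 21.1 kcal/mol at ωB97M-V/def2-TZVP.

The blind forecast of 30.0 kcal/mol for the barrier in free energy (harmonic, 1 M) above the separated molecules at ωB97M-V/def2-TZVP//B3LYP-D3(BJ)/def2-SVP in the gas phase lies 8.9 kcal/mol over the calculated value.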